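What happens to the bonds in `C/[CH:5]=[N+:6](/C)[O-:4].N#C[C:3]#[C:1]C#N>>C[C@H:5]1[N:6](C)[O:4][C:1](C#N)=[C:3]1C#N`, and how much does the barrier of this step depend on the calculation behind it?

Two bonds have to be made: C5-C3 forms between the carbon end of the nitrone and one alkyne carbon, and O4-C1 forms between the nitrone oxygen and the other alkyne carbon. In the same step, C5-N6 drops to a single bond and C3-C1 drops to a double bond. As drawn, from left to right, this step is a 1,3-dipolar cycloaddition of a nitrone to an alkyne.

Look at the nitrone, `C/[CH:5]=[N+:6](/C)[O-:4]`, whose three reacting atoms run C5, N6, O4. C5 carries a methyl group and one hydrogen and is joined to N6 by a double bond. N6 carries the second methyl group and a formal positive charge, and O4, bound to nitrogen alone, carries a formal negative charge. The bond N6-O4 is drawn single on both sides of the arrow.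

Now the alkyne, `N#C[C:3]#[C:1]C#N`. Its triple bond joins C3 and C1, and each of these two carbons bears a cyano group as its one substituent. The alkyne is symmetric as drawn, so either of its carbons can take the role of C3 and the same constitution results. As drawn, no bond of either molecule breaks outright.

What is new in the product, `C[C@@H:5]1[C:3](C#N)=[C:1](C#N)[O:4][N:6]1C`, is a five-membered ring of C5, N6, O4, C1 and C3, closed by the two new bonds. C5 is now a stereocentre, the formal charges on N6 and O4 are gone, and the ring's double bond, C3-C1, carries a cyano group at each end.

Electronic energies in the gas phase, barriers from the complex of the two partners; both levels on geometries from B3LYP-D3(BJ)/def2-SVP. Counted from the separated molecules this step's barrier at B3LYP-D3(BJ)/def2-SVP is 1.3 kcal/mol: the two first bind to a complex 8.7 kcal/mol below them, and it is from that complex that the climb to the saddle point starts; so the barriers here count from it. The depth of the complex is no sharp number here: in a double-zeta basis close partners borrow each other's basis functions, and that lowers both the complex and the transition state by a few kcal/mol against the separated molecules. +1.6 kcal/mol: by so much this step's barrier moves from B3LYP-D3(BJ)/def2-SVP, 10.0 kcal/mol, to B3LYP-D3(BJ)/def2-TZVP, 11.6 kcal/mol. Of its class 230 steps are computed alike: for them that move has a median of +2.1 kcal/mol, and eight of ten lie between +1.3 kcal/mol and +2.6 kcal/mol: this step lies inside that span. For a next step of this class computed alike: add the class's median to the barrier at B3LYP-D3(BJ)/def2-SVP and allow for 0.8 kcal/mol: in eight of ten or more of these steps the sum lay that near the barrier at B3LYP-D3(BJ)/def2-TZVP. This step's own sum, 12.1 kcal/mol, misses its barrier at B3LYP-D3(BJ)/def2-TZVP by 0.5 kcal/mol: within the allowance; without the median added the miss is 1.6 kcal/mol; this step is one of the 230 steps counted.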